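Start with the drawing, everyone: `C[O:7][N:5](O)[CH:4](O)[OH:3]>>C[O:7][C@H:4](O)[N:5](O)[OH:3]`. Read the left side. C4 carries two hydroxyl groups, one of them O3, and it is bonded to N5. N5 carries a hydroxyl group of its own and the methoxy oxygen O7. Now read the right side. The methoxy group sits on C4 and O3 sits on N5, so the two oxygen groups have traded places across the carbon-nitrogen bond. Two bonds break, N5-O7 and C4-O3. Two bonds form, N5-O3 and C4-O7. At the transition state the reacting atoms form a ring of four atoms.

What would you predict from the structures alone? The forecaster reasoned that such a double exchange should be costly. It argued that two strong bonds would have to loosen at once, though it was mistaken to call both strong: a nitrogen-oxygen single bond is weak. It also reasoned that lone pairs on the oxygens and on nitrogen should soften that cost. The forecaster judged N5-O7 to be the weakest bond involved. N5-O7 should stretch first, and C4-O7 should finish forming only behind the transition state. The forecaster pictured a path in two stages, with the nitrogen-oxygen bond loosening in the first and the new bonds closing in the second. The transition state should sit roughly midway.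

Now walk along the path. Barriers are counted from the minimum at the reactant end of the path; unless something else is named they are given in electronic energy, in the gas phase, at B3LYP-D3(BJ)/def2-SVP. The bond orders are of Wiberg's kind, in the IAO basis and the charges are IAO charges.

Keep your eye on N5-O7 and C4-O3 as you climb. At 49% of the stretch of the path in which the bonds change the electronic energy at B3LYP-D3(BJ)/def2-SVP in the gas phase is 74.6 kcal/mol above the minimum at the reactant end of the path, with N5-O3 at 2.03 Å (bond order 0.30), C4-O7 at 1.98 Å (0.24), N5-O7 at 2.04 Å (0.37), C4-O3 at 1.88 Å (0.40).

Where does the transition state lie? The transition state lies at 53% of the stretch of the path in which the bonds change.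

The blind forecast that the transition state would be central holds: the four forming and breaking bonds have made 51% of their change in bond order at the transition state, on average: by that measure (under 40% early, over 60% late) it is central; where it lies on the way, in per cent of the stretch, is another measure.

How high is that saddle point? The step faces a barrier in electronic energy above the minimum at the reactant end of the path at ωB97M-V/def2-TZVP//B3LYP-D3(BJ)/def2-SVP in the gas phase that comes to 83.6 kcal/mol. The path itself carries a barrier in electronic energy above the minimum at the reactant end of the path at B3LYP-D3(BJ)/def2-SVP in the gas phase that comes to 75.3 kcal/mol. The blind forecast of 42.0 kcal/mol for the barrier in electronic energy above the minimum at the reactant end of the path at B3LYP-D3(BJ)/def2-SVP in the gas phase lies 33.3 kcal/mol under the calculated value.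

Do the bonds change together or one after the other? The blind forecast that N5-O7 would change before C4-O7 along the path holds: along the path N5-O7 changes before C4-O7.

What about the two bonds at C4? Along the path C4-O3 changes before C4-O7.

And the two bonds at N5? Along the path N5-O7 changes before N5-O3.

As for the shape of the path, the blind forecast that the path would run in two stages does not hold: the path has a single stage.

Then turn to N5-O3 and C4-O7 on the far side of the saddle point. At 100% of the stretch of the path in which the bonds change the electronic energy at B3LYP-D3(BJ)/def2-SVP in the gas phase is 18.8 kcal/mol above the minimum at the reactant end of the path, with N5-O3 at 1.63 Å (bond order 0.87), C4-O7 at 1.45 Å (0.91), N5-O7 at 2.26 Å (0.05), C4-O3 at 2.28 Å (0.02).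

The point at 100% of that stretch is not the path's end: its energy stands 17.1 kcal/mol above the minimum at the product end of the path. The calculation gives a 1.7 kcal/mol reaction energy in electronic energy between the minima at the two ends of the path at B3LYP-D3(BJ)/def2-SVP in the gas phase.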